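`CO/[CH:4]=[CH:7]/[CH:9]=[CH2:6].O=C1C[C:8](=[CH2:3])C(=O)O1`

Two molecules meet in this series, and the drawn structures already say which groups stand next to the reacting atoms. The diene is a chain of four carbons, C4, C7, C9 and C6, with double bonds at C7-C4 and C6-C9. C7 and C9 carry only hydrogen. The end C6 is a bare methylene, and the other end, C4, carries the one group that varies. The other reactant, the same in all five members, is `[CH2:3]=[C:8]1CC(=O)OC1=O`. Its methylene end C3 is doubly bonded to C8, and C8 belongs to a five-membered ring that also holds two carbonyl groups, a ring oxygen and a ring methylene. C8 is bonded directly to one of the carbonyl carbons and to that ring methylene. Of the two pairs of atoms to be joined, C6 and C3 are both methylene ends, whereas C4 and C8 both bear substituents.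

The methoxy member displays the change as a whole: `CO/[CH:4]=[CH:7]/[CH:9]=[CH2:6].O=C1C[C:8](=[CH2:3])C(=O)O1>>CO[C@@H:4]1[CH:7]=[CH:9][CH2:6][CH2:3][C@@:8]12CC(=O)OC2=O`. C6-C3 forms, C4-C8 forms, and the reacting atoms make up a ring of six atoms at the transition state. C7-C4, C6-C9 and C3-C8 each drop to a single bond, and C9-C7 rises to a double bond.

The members differ at C4 alone, in the group attached there. In `[CH2:6]=[CH:9]/[CH:7]=[CH:4]/OC` it is the methoxy group, bound through oxygen. In `[CH2:6]=[CH:9]/[CH:7]=[CH:4]/[N+](=O)[O-]` it is the nitro group, bound through a nitrogen that carries two oxygens. In `[CH2:6]=[CH:9]/[CH:7]=[CH:4]/C` it is a methyl group, bound through carbon, in `[CH2:6]=[CH:9]/[CH:7]=[CH:4]/Br` a single bromine atom, and in `[CH2:6]=[CH:9]/[CH:7]=[CH:4]/SC` the methylthio group, bound through sulfur. Methoxy and methylthio make a pair as drawn: in each, one atom links C4 to a methyl group.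

How high is the barrier for each member, and which other quantity changes from member to member along with it? Throughout, barriers are counted from the separated molecules; unless something else is named they are given in electronic energy, in the gas phase, at ωB97M-V/def2-TZVP//B3LYP-D3(BJ)/def2-SVP. The calculation sets the five members out, in rising order of the barrier in electronic energy above the separated molecules at ωB97M-V/def2-TZVP//B3LYP-D3(BJ)/def2-SVP in the gas phase: the methylthio member, 10.6 kcal/mol; the methoxy member, 11.8 kcal/mol; the methyl member, 15.0 kcal/mol; the bromo member, 16.3 kcal/mol; the nitro member, 17.7 kcal/mol. Between them the series spans a range of 7.1 kcal/mol between the lowest and the highest value of the barrier in electronic energy above the separated molecules at ωB97M-V/def2-TZVP//B3LYP-D3(BJ)/def2-SVP in the gas phase in the series.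

For the transition states discussed below, by bond order is meant the Wiberg bond order in the IAO basis, by charge the IAO charge, at B3LYP-D3(BJ)/def2-SVP. In the optimised structures, the transition state is early in all five members.

One quantity to ask about is the reaction energy. The computed values run, in rising order of the reaction energy in electronic energy between the separate, relaxed molecules of the two sides at ωB97M-V/def2-TZVP//B3LYP-D3(BJ)/def2-SVP in the gas phase: the bromo member, -46.7 kcal/mol; the methylthio member, -45.5 kcal/mol, and the nitro member, -45.4 kcal/mol, and the methyl member, -44.9 kcal/mol, about the same; the methoxy member, -42.4 kcal/mol. Does the reaction energy go along with the barrier here?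

Among the five members, in five of the seven pairs that differ in both, the lower barrier in electronic energy above the separated molecules at ωB97M-V/def2-TZVP//B3LYP-D3(BJ)/def2-SVP in the gas phase goes with the higher reaction energy between the separate, relaxed molecules of the two sides, in the other two with the lower: the two do not go one way together; in three further pairs the barrier differs though the reaction energy does not.

Position C4 is where the members differ, and the charge on that atom is the next quantity. The calculation places 0.11 e on C4 at the transition state of the methoxy member and -0.10 e on C4 at the transition state of the nitro member. Beside these stand -0.08 e on C4 at the transition state of the methyl member, -0.20 e on C4 at the transition state of the bromo member and -0.24 e on C4 at the transition state of the methylthio member. Does this charge go along with the barrier?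

Among the five members, in five of the nine pairs that differ in both, the lower barrier in electronic energy above the separated molecules at ωB97M-V/def2-TZVP//B3LYP-D3(BJ)/def2-SVP in the gas phase goes with the more negative charge on C4 at the transition state, in the other four with the more positive: the two do not go one way together; in one further pair the barrier differs though that charge does not.

Which of the two new bonds has come further at the transition state? C6-C3 at the transition state of the methoxy member, 2.03 Å, is shorter than C4-C8, 2.67 Å, and C4-C8 at the transition state of the nitro member, 2.53 Å, is longer than C6-C3, 2.06 Å. C6-C3 at the transition state of the methyl member, 2.04 Å, is shorter than C4-C8, 2.62 Å, and C4-C8 at the transition state of the bromo member, 2.59 Å, is longer than C6-C3, 2.04 Å. In the remaining member, C4-C8 at the transition state of the methylthio member, 2.74 Å, is longer than C6-C3, 2.02 Å. Does the C4-C8 distance go along with the barrier?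

Among the five members, in every pair that differs in both, the lower barrier in electronic energy above the separated molecules at ωB97M-V/def2-TZVP//B3LYP-D3(BJ)/def2-SVP in the gas phase goes with the longer C4-C8 distance at the transition state; in one further pair the barrier differs though that distance does not.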